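The groups next to the reacting atoms can be read off the drawing: `C/[N+:8]([CH2-:9])=[CH:7]/[C:4](C)=[O:10].C1COC([C:3]#[CH:5])O1>>C[N:8]1[CH2:9][C:3](C2OCCO2)=[CH:5][C@@H:7]1[C:4](C)=[O:10]`. C7 carries an acetyl group, with C4 as its carbonyl carbon and O10 as its oxygen. N8 carries a methyl group and the formal positive charge. C9 is a methylene end with the formal negative charge. On the alkyne, C3 carries the cyclic acetal and C5 is the terminal carbon with its hydrogen.

What does the drawing ask of these atoms?

As drawn, from left to right, this step is a 1,3-dipolar cycloaddition of an azomethine ylide to an alkyne.

Two bonds form, C7-C5 and C9-C3. C5-C3 drops to a double bond, and C7-N8 drops to a single bond. The product carries a five-membered ring holding one nitrogen.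

How hard should that be? From the structures one would expect the acetyl group to stabilize the ylide and raise the barrier compared with an unsubstituted ylide. The forecaster mistook the cyclic acetal, which is a weak inductive acceptor, for a weak donor that would leave the triple bond almost unpolarized. A terminal alkyne should also be somewhat less reactive than a matched alkene.

And the energy of the whole step? The forecaster reasoned that two strong new bonds would replace one weak bond of the alkyne and a charge-separated ylide. The reaction energy should therefore be negative.

How high is the barrier, then? Energies are given in electronic energy at ωB97M-V/def2-TZVP//B3LYP-D3(BJ)/def2-SVP in the gas phase and a barrier is counted from the complex of the two partners, unless something else is named. The calculation finds a 10.1 kcal/mol barrier at ωB97M-V/def2-TZVP//B3LYP-D3(BJ)/def2-SVP in the gas phase, in electronic energy, above the complex of the two partners. The blind forecast of 13.0 kcal/mol for the barrier in electronic energy above the complex of the two partners at ωB97M-V/def2-TZVP//B3LYP-D3(BJ)/def2-SVP in the gas phase proved 2.9 kcal/mol too high.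

What do the vibrations change? Zero-point energy brings a 10.3 kcal/mol barrier at ωB97M-V/def2-TZVP//B3LYP-D3(BJ)/def2-SVP in the gas phase, in electronic energy with zero-point energy, above the complex of the two partners. Enthalpy brings a 9.4 kcal/mol barrier at ωB97M-V/def2-TZVP//B3LYP-D3(BJ)/def2-SVP in the gas phase, in enthalpy, above the complex of the two partners.

What does the free energy say? The free energy of activation is the difference in free energy between the transition state and the starting complex, the quantity that governs the rate of the step. The step faces a 12.1 kcal/mol barrier at ωB97M-V/def2-TZVP//B3LYP-D3(BJ)/def2-SVP in the gas phase, in free energy (harmonic, 1 atm), above the complex of the two partners. Treating the low modes after Grimme gives an 11.4 kcal/mol barrier at ωB97M-V/def2-TZVP//B3LYP-D3(BJ)/def2-SVP in the gas phase, in free energy (low modes after Grimme, 1 atm), above the complex of the two partners.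

And at the other standard state? The harmonic treatment there has a 12.1 kcal/mol barrier at ωB97M-V/def2-TZVP//B3LYP-D3(BJ)/def2-SVP in the gas phase, in free energy (harmonic, 1 M), above the complex of the two partners. The Grimme treatment there has an 11.4 kcal/mol barrier at ωB97M-V/def2-TZVP//B3LYP-D3(BJ)/def2-SVP in the gas phase, in free energy (low modes after Grimme, 1 M), above the complex of the two partners.

Where does the step lead? The path closes with a reaction energy of -60.1 kcal/mol at B3LYP-D3(BJ)/def2-SVP in the gas phase, in electronic energy, between the minima at the two ends of the path. The path also shows a reaction energy of -64.9 kcal/mol at ωB97M-V/def2-TZVP//B3LYP-D3(BJ)/def2-SVP in the gas phase, in electronic energy, between the minima at the two ends of the path. The blind forecast of -58.0 kcal/mol for the reaction energy in electronic energy between the minima at the two ends of the path at ωB97M-V/def2-TZVP//B3LYP-D3(BJ)/def2-SVP in the gas phase proved 6.9 kcal/mol too high.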